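The forecaster thought first of what the five-membered ring would have to give up. The reactant is `C[c:3]1[nH][n:7][c:4](N)[c:2]1N`, a ring of five atoms with a methyl group on C3 and amino groups on C2 and C4. The product is `C[C@]12NN1C(N)=C2N`, in which a ring of three atoms and a ring of four atoms share one edge. Nothing leaves and nothing is transferred.

Which bond must be made? C3 and N7 are two positions apart in the reactant ring, each joined to the ring nitrogen that carries a hydrogen. In the product a new bond C3-N7 closes the ring of three atoms, and C3 carries four single bonds.

How high would the barrier be? The forecaster reasoned that the stabilization of the cyclic pi system would be lost entirely. It reasoned that the two small fused rings would add a further cost. The forecaster held that the methyl and amino groups could not offset this cost. The barrier was expected to reflect both costs at once.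

Where on the path would the saddle point lie? The forecaster argued that the product should sit very high above the reactant, so the transition state should look like the product. It expected a late transition state with C3 already pyramidal. The forming bond was expected to stand close to its final single-bond length.

What does the geometry of the saddle point show? C3 and N7 form a ring of three atoms there with the ring nitrogen that carries a hydrogen, and the calculation gives a C3-N7 distance of 1.88 Å at the transition state. At the other end of the path it gives a C3-N7 distance of 1.47 Å at the product end of the path. At the saddle point the forming bond thus stands farther from its final single-bond length than the forecaster expected.

How far has the new bond come? For what comes next, bond orders are Wiberg bond orders in the IAO basis and charges are IAO charges, at B3LYP-D3(BJ)/def2-SVP. The calculation gives a bond order of 0.48 for C3-N7 at the transition state, and C3-N7 has covered 42% of the way to its product bond order. Around the ring it gives a bond order of 1.01 for C2-C3, a bond order of 1.43 for C4-C2 and a bond order of 1.11 for C4-N7. As for the course of events, along the path the bonds change in one stage.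

How is charge spread over the two atoms that join? The calculation puts 0.04 e on C3 at the reactant end of the path and -0.31 e on N7. At the saddle point it puts 0.29 e on C3 at the transition state and -0.42 e on N7.

What does the step cost? On the convention: unless something else is named, an energy here is an electronic energy at ωB97M-V/def2-TZVP on geometries from B3LYP-D3(BJ)/def2-SVP in the gas phase, and a barrier is counted from the minimum at the reactant end of the path. The calculation gives a barrier of 95.5 kcal/mol in electronic energy above the minimum at the reactant end of the path at ωB97M-V/def2-TZVP//B3LYP-D3(BJ)/def2-SVP in the gas phase. For the whole step it gives a reaction energy of 72.4 kcal/mol in electronic energy between the minima at the two ends of the path at ωB97M-V/def2-TZVP//B3LYP-D3(BJ)/def2-SVP in the gas phase.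

Now the verdicts, item by item. On the energy, the blind forecast of 92.0 kcal/mol for the barrier in electronic energy above the minimum at the reactant end of the path at ωB97M-V/def2-TZVP//B3LYP-D3(BJ)/def2-SVP in the gas phase came out 3.5 kcal/mol too low. On the forming bond, the blind forecast of 1.80 Å for C3-N7 at the transition state came out 0.08 Å too short, which counts as a hit. On the place of the saddle point, the blind forecast that the transition state would be late does not hold: the saddle point is central.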